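In `CCC[C:3]1=[CH:2][C@@H:4](C)[O:1][C:5](=O)[CH2:9]1`, a propyl group sits on C3 and a methyl group on C4, and these are the only alkyl groups on the reacting atoms. C3 is one end of the ring's carbon-carbon double bond; the other end, C2, carries one hydrogen. C4 carries the methyl group and one hydrogen, is a stereocentre, and is bonded to both C2 and the ring oxygen O1. O1 is also bonded to C5, a carbonyl carbon, whose second oxygen stands outside the ring. C9 is a methylene carbon with no further group on it, and it links C5 to C3. The ring of the reactant holds six atoms, five carbons and one oxygen, and it contains an ester group.

The reaction as drawn is `CCC[C:3]1=[CH:2][C@@H:4](C)[O:1][C:5](=O)[CH2:9]1>>CCC[C:3](/[CH:2]=[CH:4]/C)=[CH2:9].O=[C:5]=[O:1]`. Two bonds break, C9-C5 and C4-O1, and the ring opens at both places. No connection arises between atoms that were apart in the reactant: each remaining change is one of bond order between neighbours. C9-C3 rises to a double bond, C2-C4 rises to a double bond, and O1-C5 rises to a double bond, while C3-C2 drops to a single bond.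

Two molecules result. C5 departs with O1 and the carbonyl oxygen as carbon dioxide, `O=C=O`. The remaining ring-derived and chain atoms of interest form the diene `[CH2:9]=[C:3](/[CH:2]=[CH:4]/C)CCC`, in which C9 is the methylene end and C4 is the other end of the conjugated chain. The propyl group stays on C3, which now bears the methylene carbon C9 through its double bond and C2 through a single bond. The methyl group stays on C4, a stereocentre in the reactant and a doubly bonded carbon in the product, and the double bond between C2 and C4 is drawn trans.

A card of this reaction's class is counted over 53 reactions that we have computed ourselves, each with a path that joins its two ends; each is, as drawn, a retro-hetero-Diels-Alder loss of carbon dioxide from a 3,6-dihydro-2-pyranone to a diene; all of them are computed here along the path that forms the new stereogenic double bond in the (E) form, and start from a 3,6-dihydro-2-pyranone with groups at position 6 and on the double bond. The level is ωB97M-V/def2-TZVP//B3LYP-D3(BJ)/def2-SVP in the gas phase, the energies are electronic, and a barrier counts from the minimum at the reactant end of the path. On the card the middle eight tenths of the barriers run from 36.3 kcal/mol to 50.2 kcal/mol, around a median of 40.6 kcal/mol. Tried on its own members, each left out in turn, the median of the others misses the calculated barrier by 4.9 kcal/mol on the mean; 21% of these estimates lie within two kcal/mol. Made without this reaction, the estimate is 40.7 kcal/mol. The barrier from the calculation itself is 38.3 kcal/mol. This barrier lies inside the span in which eight of ten of the card's barriers lie. The estimate came out 2.4 kcal/mol too high, a miss smaller than the card's mean error of 4.9 kcal/mol. At the saddle point, C9-C5 measures 1.69 Å to 1.81 Å in eight of ten of the card's reactions, 1.74 Å by the card's estimate and 1.72 Å in the calculation; C4-O1 measures 2.20 Å to 2.26 Å in eight of ten of the card's reactions, 2.23 Å by the card's estimate and 2.25 Å in the calculation. By how far its bonds have changed, this is a central transition state.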